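`CC(=O)c1ccc([C:7](=O)[O:3]/[CH:9]=[CH:8]\[C:5](C)=[O:6])cc1>>CC(=O)c1ccc([C:7](=O)[O:6]/[C:5](C)=[CH:8]\[CH:9]=[O:3])cc1`

`C[C:5](=[O:6])/[CH:8]=[CH:9]\[O:3][C:7](=O)c1ccco1>>C/[C:5]([O:6][C:7](=O)c1ccco1)=[CH:8]/[CH:9]=[O:3]`

One class holds both reactions shown: taken from left to right as drawn, either one is a 1,5-shift of an acyl group between the two oxygens of an enol ester of a 1,3-dicarbonyl compound.

Both reactions are built on one chain of five atoms, O3, C9, C8, C5 and O6, with a methyl group on C5, a hydrogen on each of C8 and C9, and the acyl carbon C7 attached to an oxygen at one end of the chain. On the left-hand side of the 4-acetylphenyl member and of the 2-furyl member, C7 is bonded to O3, C9 and C8 are joined by a double bond, and C5 and O6 form a ketone carbonyl group. The right-hand side of each has C7 bonded to O6, a double bond between C5 and C8, and an aldehyde carbonyl group made up of C9 and O3. O6-C7 forms and O3-C7 breaks. C5-C8 rises to a double bond, and C9-O3 rises to a double bond. O6-C5 drops to a single bond, and C8-C9 drops to a single bond.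

The one group changed is the substituent on C7. In the 4-acetylphenyl member it is a benzene ring with an acetyl group on the ring carbon opposite C7. In the 2-furyl member it is a five-membered ring containing one oxygen, joined to C7 at the carbon adjacent to that oxygen. On both sides of each reaction this group stands directly on C7, an atom whose bonds change.

Reactants and products keep the structures optimised at B3LYP-D3(BJ)/def2-SVP, at whichever level their energy is computed; the four reaction energies are electronic energies, computed for the gas phase; a reaction energy is, for both members, the difference between the reactant and the product, each at its lowest located minimum, left-hand side subtracted from right-hand side; which member has the lower, that is the more negative, reaction energy is said only for differences above 1.0 kcal/mol.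

The 4-acetylphenyl member's reaction energy at B3LYP-D3(BJ)/def2-SVP amounts to 3.5 kcal/mol, the 2-furyl member's to 3.6 kcal/mol; with a difference of 0.1 kcal/mol no lower member is named.

At ωB97M-V/def2-TZVP the 4-acetylphenyl member shows a reaction energy of 5.4 kcal/mol, the 2-furyl member one of 3.5 kcal/mol; the 2-furyl member's reaction energy is the lower of the two, by 1.9 kcal/mol.

The difference, the 2-furyl member's reaction energy less the 4-acetylphenyl member's, is what a formal exchange would cost or give: the 2-furyl member's reaction forwards together with the 4-acetylphenyl member's backwards.

The shifts from B3LYP-D3(BJ)/def2-SVP to ωB97M-V/def2-TZVP are +1.9 kcal/mol (the 4-acetylphenyl member) and -0.1 kcal/mol (the 2-furyl member); the difference between the two changes by 2.0 kcal/mol, from +0.1 kcal/mol to -1.9 kcal/mol.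

From 234 reactions of this class 310 pairs were formed and counted: signs aside, the median is 0.3 kcal/mol for a reaction energy's shift and 0.3 kcal/mol for a difference's change, and 0.8 kcal/mol bounds the change in eight pairs out of ten; a lower member can be named at B3LYP-D3(BJ)/def2-SVP in 83 pairs: at ωB97M-V/def2-TZVP the same member is lower in 56, the other in none, and the call is too close in 27; this pair was itself counted.

For one more pair from the class, the difference at ωB97M-V/def2-TZVP can be put equal to the one at B3LYP-D3(BJ)/def2-SVP, a rule that is off by 0.8 kcal/mol or less eight times out of ten; the ranking is kept in 56 of 83 ranked pairs; here the difference is no steadier than a single reaction energy, whose median shift is 0.3 kcal/mol against 0.3 kcal/mol; agreement between the two settings is counted; the accuracy of either level is a separate matter.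

For this pair the rule is off by 2.0 kcal/mol, a miss outside the 0.8 kcal/mol that covers eight pairs in ten; no ranking can be given at B3LYP-D3(BJ)/def2-SVP; at ωB97M-V/def2-TZVP the 2-furyl member is the lower.

How often such an estimate holds was counted on some computed cases of the class; for further cases it may hold less often.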